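What has to happen to the atoms in `N#CC[C:1](CC#N)=[S+:9][O-:5].C[C:4]#[C:2]Br>>C[C:4]1=[C:2](Br)[C:1](CC#N)(CC#N)[S:9][O:5]1`, and how high is the barrier?

Start with the bonds. C1-C2 and O5-C4 have to be made, and they are the two new bonds of the product. No bond is drawn as breaking outright. C1-S9 is a double bond in the left-hand structure and drops to a single bond. C2-C4 is the triple bond of the alkyne and drops to a double bond. S9-O5 is drawn as a single bond on both sides.

Now take the reactants in turn. In the first, C1 carries two cyanomethyl groups and is joined to S9, and S9 carries O5. S9 bears a formal positive charge and O5 a formal negative charge, so the chain C1, S9, O5 has one end at carbon and the other at oxygen. In the second reactant, C2 carries the bromine and C4 carries the methyl group. The two ends of the chain meet the two alkyne carbons: C1 bonds to the bromine-bearing C2, and O5 bonds to the methyl-bearing C4.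

The drawn product is a five-membered ring running C1, C2, C4, O5, S9, and it carries neither formal charge. C2 keeps the bromine, C4 keeps the methyl group, and C1 keeps both cyanomethyl groups. At the saddle point the reacting atoms form a ring of five atoms, and C1-C2 and O5-C4 form in the same step.

How high is that saddle point?

No structure was relaxed in a solvent: each number there rests on single points at the gas-phase geometries and is set against the gas phase; energies are electronic, at B3LYP-D3(BJ)/def2-SVP, the barrier counted from the complex of the two partners; 0.5 kcal/mol or less counts as about the same. For this ring-closing step, the calculation gives a barrier of 20.0 kcal/mol in the gas phase. Acetonitrile raises the barrier by 1.5 kcal/mol in the conductor-like model and raises it by 1.2 kcal/mol in SMD. Toluene raises the barrier by 0.8 kcal/mol in the conductor-like model and raises it by 0.4 kcal/mol in SMD: the second counts as about the same as in the gas phase. Both cyano groups stay as drawn, each joined to C1 through a methylene carbon. Of the two solvents in the conductor-like model, acetonitrile gives the higher barrier, by 0.7 kcal/mol. By charge is meant the IAO charge. The labelled atoms are the carbon C1 that carries the cyanomethyl groups, the alkyne carbons C2 and C4, the sulfur S9 and the oxygen O5; at them C1-C2 and O5-C4 form, C1-S9 drops to a single bond and C2-C4 drops to a double bond. Signs aside, the labelled atoms bear 0.30 e less charge at the transition state than at the reactant end of the path. In every 100 steps computed alike whose labelled atoms bear over 0.10 e less charge, signs aside, at the transition state, acetonitrile in the conductor-like model lowers the barrier in 30, raises it in 35 and leaves it about the same in 35: this step belongs to the 35 with the higher barrier; in SMD acetonitrile raises this step's barrier. The def2-SVP basis is too small for the bonds of oxidised sulfur. This step's gas-phase barrier is better taken from ωB97M-V/def2-TZVP, which on the same geometries gives 27.7 kcal/mol.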